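What barrier and what transition state does the step `[N-:2]=[N+:6]=[O:1].C[C:8]#[C:9]c1ccco1>>C[c:8]1[o:1][n:6][n:2][c:9]1-c1ccco1` have?

The forecaster thought on seeing the structures that nitrous oxide would be a weak and reluctant dipole. It reasoned that this molecule would have to bend strongly to react, at a cost in energy. As drawn, from left to right, this step is a 1,3-dipolar cycloaddition of nitrous oxide to an alkyne. Partner A is `[N-:2]=[N+:6]=[O:1]`, which bears O1, N2 and N6, and partner B is `C[C:8]#[C:9]c1ccco1`, which bears C8 and C9. O1-C8 and N2-C9 form in this step, and the product holds a ring of five atoms: O1, N6, N2, C9 and C8. C8 carries a methyl group and C9 a furan ring.

The forecaster judged the alkyne to be only modestly activated. It expected the furan ring to favour attack of the terminal nitrogen N2 at C9. The oxygen O1 was thought to lag in reaching C8. The forecaster inferred that the N2-C9 distance should be clearly shorter than the O1-C8 distance at the transition state. The forecaster guessed the barrier from the reluctance of the dipole and the weak polarization expected of the alkyne. The forecaster reasoned that a barrier of this kind should go with a fairly advanced transition state, but it thought that the long oxygen-carbon distance would keep the geometry from looking like the product. The forecaster concluded that the transition state would be central.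

In the calculation, the path has a single stage. The saddle point on this path has a single imaginary frequency of 454i cm-1. Energies come next, and unless something else is named, barriers are counted from the complex of the two partners and given in electronic energy with zero-point energy, in the gas phase, at ωB97M-V/def2-TZVP//B3LYP-D3(BJ)/def2-SVP.

Start with the cost of reshaping the two molecules. Of the two reshapings, the electronic distortion energy of partner B at B3LYP-D3(BJ)/def2-SVP in the gas phase, 11.0 kcal/mol, is smaller than that of partner A, 28.7 kcal/mol.

The height above the complex is the quantity under test. Level after level on the same structures (the saddle point and the minima on both sides, from B3LYP-D3(BJ)/def2-SVP), the barrier in electronic energy with zero-point energy above the complex of the two partners in the gas phase reads 27.6 kcal/mol at B3LYP-D3(BJ)/def2-SVP, 27.4 kcal/mol at B3LYP/6-31G(d), 25.5 kcal/mol at B3LYP-D3(BJ)/6-31G(d), 29.2 kcal/mol at PBE0-D3(BJ)/def2-TZVP and 31.3 kcal/mol at ωB97M-V/def2-TZVP. The blind forecast of 28.0 kcal/mol for the barrier in electronic energy with zero-point energy above the complex of the two partners at ωB97M-V/def2-TZVP//B3LYP-D3(BJ)/def2-SVP in the gas phase turned out 3.3 kcal/mol too low. The whole step comes with a reaction energy of -40.9 kcal/mol at ωB97M-V/def2-TZVP//B3LYP-D3(BJ)/def2-SVP in the gas phase, in electronic energy with zero-point energy, between the minima at the two ends of the path.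

Now the geometry of the saddle point. The optimised structure has N2-C9 measuring 2.06 Å at the transition state. On this bond, the forecast of 2.15 Å for N2-C9 turned out 0.09 Å too long, which counts as a hit. For the oxygen end, the optimised structure holds O1-C8 measuring 2.16 Å. The forecast of 2.40 Å for O1-C8 turned out 0.24 Å too long. The imaginary mode spreads over both contacts: of the stretching of the two forming bonds in the imaginary mode, N2-C9 makes up 57%.

How far have the two new bonds come? By bond order is meant the Wiberg bond order in the IAO basis, by charge the IAO charge, at B3LYP-D3(BJ)/def2-SVP. The yardstick comprises N2-C9 measuring 1.38 Å at the product end of the path and O1-C8 measuring 1.34 Å. The saddle point carries a bond order of 0.36 for N2-C9 at the transition state and a bond order of 0.26 for O1-C8. The same structure has a bond order of 1.43 for O1-N6, a bond order of 2.14 for N6-N2 and a bond order of 2.32 for C8-C9. N2-C9 stands at 29% of its change in bond order, and O1-C8 stands at 22% of its change in bond order. On average the two forming bonds stand at 26% of their change in bond order. The blind forecast that the transition state would be central does not hold: this is an early transition state.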